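Let us start with the bonds. In `O=[C:2]1[N:9](O)[C:7](=O)[CH2:5]1` two ring bonds have to go: C5-C7 breaks, and N9-C2 breaks. The ring as drawn has four members, C2, N9, C7 and C5, with a carbonyl oxygen on C2, another on C7, and a hydroxyl group on N9. Once those two bonds are cut, we are left with two pieces. C2 keeps C5 and its oxygen, and C5-C2 rises to a double bond, which gives us `C=C=O`. C7 keeps N9 and its oxygen, and N9-C7 rises to a double bond, which gives us `O=C=NO`. At the saddle point the reacting atoms form a ring of four atoms, the same four labels we have just gone through.

Now we want an energy, and for that we need a convention on the board. Here it is: barriers are counted from the minimum at the reactant end of the path; unless something else is named they are given in electronic energy, in the gas phase, at B3LYP-D3(BJ)/def2-SVP. The saddle point and the minima on both sides were optimised at that level, and every other level we write down is a single point on those geometries.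

How high is the climb out of the reactant minimum? How much does the number depend on the level we name with it? For the geometry's own level we write down a barrier in electronic energy above the minimum at the reactant end of the path at B3LYP-D3(BJ)/def2-SVP in the gas phase that comes to 49.7 kcal/mol. The two fragments at the other end of the path come with a 32.5 kcal/mol reaction energy in electronic energy between the minima at the two ends of the path at B3LYP-D3(BJ)/def2-SVP in the gas phase.

We take the remaining levels by name, one after another. With the same basis set the single points give a barrier in electronic energy above the minimum at the reactant end of the path at B3LYP/def2-SVP//B3LYP-D3(BJ)/def2-SVP in the gas phase that comes to 49.6 kcal/mol. Set against our starting number, in electronic energy in the gas phase, the change from B3LYP-D3(BJ)/def2-SVP to B3LYP/def2-SVP//B3LYP-D3(BJ)/def2-SVP moves the barrier, counted from the minimum at the reactant end of the path, by 0.1 kcal/mol, which counts as about the same.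

Next on the board is a barrier in electronic energy above the minimum at the reactant end of the path at M06-2X/def2-TZVP//B3LYP-D3(BJ)/def2-SVP in the gas phase that comes to 48.2 kcal/mol. For this one, in electronic energy in the gas phase, the change from B3LYP-D3(BJ)/def2-SVP to M06-2X/def2-TZVP//B3LYP-D3(BJ)/def2-SVP lowers the barrier, counted from the minimum at the reactant end of the path, by 1.5 kcal/mol.

The remaining entry is a barrier in electronic energy above the minimum at the reactant end of the path at ωB97M-V/def2-TZVP//B3LYP-D3(BJ)/def2-SVP in the gas phase that comes to 48.9 kcal/mol. As for its distance from where we began, in electronic energy in the gas phase, the change from B3LYP-D3(BJ)/def2-SVP to ωB97M-V/def2-TZVP//B3LYP-D3(BJ)/def2-SVP moves the barrier, counted from the minimum at the reactant end of the path, by 0.8 kcal/mol, which counts as about the same.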